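The reactant `C[CH2:6][O:7][CH2:9][OH:1]` is a chain in which the methylene carbon C9 stands between two oxygens. O1 is the oxygen of a hydroxyl group, and O7 is an ether oxygen that carries an ethyl group through its methylene carbon C6. C6 bears a methyl group as its only carbon neighbour. The products are `[O:7]=[CH2:9]` and `C[CH2:6][OH:1]`. Setting the two sides next to each other gives the bookkeeping. C6-O1 forms. C6-O7 breaks. C9-O1 breaks. C9-O7 rises to a double bond. The hydrogen on O1 is bonded to O1 on both sides. The four reacting atoms C6, O7, C9 and O1 form a ring of four atoms at the transition state, with C6 held between the oxygen it gives up and the oxygen it takes on.

What would one expect from the structures alone? The forecaster reasoned that a saturated carbon held between two oxygens in so small a ring would have a bent arrangement and poor overlap. It reasoned that the hydroxyl hydrogen would give no relief because it takes no part, and that a methyl group alone would do little for any charge building on C6. The barrier was therefore expected to be large for a neutral closed-shell molecule. For the geometry, the forecaster argued that the stretching of C9-O1 should be assisted by a lone pair on O7 pushing toward C9 as the carbonyl group develops. The forecaster therefore expected C9-O1 to be clearly stretched at the saddle point and further along than the new bond. The new bond C6-O1 was expected to be still long, because C6 would also have to let go of O7.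

The geometry of the saddle point comes next. The calculation gives lengths of 2.13 Å for C6-O1 and 2.31 Å for C6-O7 and 1.53 Å for C9-O1 at the transition state. For the new bond, the forecast of 2.10 Å for C6-O1 came out 0.03 Å too short, which counts as a hit. For the bond between the hydroxyl oxygen and the methylene carbon, the forecast of 2.00 Å for C9-O1 came out 0.47 Å too long.

How far has each bond come? A length alone does not say, and bond orders are needed; the bond orders are of Wiberg's kind, in the IAO basis and the charges are IAO charges, at B3LYP-D3(BJ)/def2-SVP on the data set's geometries. The calculation gives a bond order of 0.35 for C6-O7 at the transition state and a bond order of 0.37 for C6-O1. The other two ring bonds show a bond order of 0.76 for C9-O1 and a bond order of 1.27 for C9-O7. Expressed as shares of the change between the two sides, C6-O7 has made 63% of its change in bond order, and C9-O1 has made 23% of its change in bond order. For the new bond, C6-O1 has made 38% of its change in bond order. Among the two breaking bonds, C6-O7 is further along than C9-O1 at the transition state. At the ethyl carbon itself, C6-O7 is further along than C6-O1 at the transition state. On the comparison the forecaster had committed to: the blind forecast that C9-O1 would be further along than C6-O1 at the transition state has the numbers leaning against it: they put C6-O1 ahead, though not by enough on every measure for a firm call. For the ring as a whole, on average the three forming and breaking bonds stand at 41% of their change in bond order at the transition state, and the saddle point is central.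

Where does the charge sit in this ring? The calculation places -0.04 e on C6 at the transition state and -0.61 e on O7.

Only now does the height of the step come into question. As for the convention, barriers are counted from the reactant as the data set optimised it on its own; unless something else is named they are given in electronic energy, in the gas phase, at B3LYP-D3/TZVP. The energies are the RGD1 data set's own, at B3LYP-D3/TZVP; the set assigned the saddle point to this reaction with a trained classifier and reports no path followed from it at a DFT level; bond orders and charges are ours, at B3LYP-D3(BJ)/def2-SVP on the data set's geometries. The calculation gives a 71.1 kcal/mol barrier in electronic energy at B3LYP-D3/TZVP in the gas phase (above the reactant as the data set optimised it on its own). On this quantity, the blind forecast of 55.0 kcal/mol for the barrier in electronic energy at B3LYP-D3/TZVP in the gas phase (above the reactant as the data set optimised it on its own) came out 16.1 kcal/mol too low. The two sides are compared by a reaction energy of 13.9 kcal/mol in electronic energy at B3LYP-D3/TZVP in the gas phase (between the molecules of the two sides, each as the data set optimised it on its own). For the back reaction, in which the two products combine through the same ring of four atoms, the calculation gives a reverse barrier of 57.1 kcal/mol in electronic energy at B3LYP-D3/TZVP in the gas phase (above the separate products, each as the data set optimised it on its own).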